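What does the transition state of this step look like, and what does it take to reach it?

Let us begin with what the forecaster could see and what it could not. It had the structures, the bonds that change, the level, the medium and the question, and it had no number from the calculation. You and I can stand in the same place for a moment. The step as drawn is `[CH2:2]=[O+:9][O-:3].FC(F)C[OH:5]>>FC(F)C[O:5][CH2:2][O:9][OH:3]`. The step drawn here, read from left to right, is a gas-phase addition of the O-H bond of a single water or alcohol molecule across a carbonyl oxide. Partner A is `[CH2:2]=[O+:9][O-:3]`, which bears C2, O3 and O9, and partner B is `[OH:5]CC(F)F`, which bears H5 and O5. Reading the drawing atom by atom, C2-O5 forms, O3-H5 forms and O5-H5 breaks. So H5 leaves O5 and ends on O3, while O5 ends on C2, and in the product O9 sits between C2 and O3.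

The forecaster reasoned that O5 would attack C2 while H5 moved over to O3. It argued that the carbon of the carbonyl oxide would be strongly polarized and easy to attack. It expected the forming bond to be a strong one. The forecaster thought the difluoromethyl group would pull electron density away from O5. It reasoned that a weaker nucleophile should push the barrier up relative to a simple alcohol. The forecaster expected the same group to make H5 more acidic. It judged the attack on carbon to be the controlling motion. The forecaster concluded that the net effect would be an increase. It expected the barrier to lie above the separated reactants. The forecaster expected an early transition state as well. It pictured C2-O5 as still long at that point. It expected O5-H5 to be stretched only slightly from its equilibrium length. The forecaster thought the proton would have hardly started toward O3.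

Now to the calculation, and to the height of the step. Barriers are counted from the separated molecules; unless something else is named they are given in electronic energy with zero-point energy, in the gas phase, at ωB97M-V/def2-TZVP//B3LYP-D3(BJ)/def2-SVP. For this saddle point the calculation finds a 4.2 kcal/mol barrier in electronic energy with zero-point energy above the complex of the two partners at ωB97M-V/def2-TZVP//B3LYP-D3(BJ)/def2-SVP in the gas phase. The second figure for the same saddle point is a -6.8 kcal/mol barrier in electronic energy with zero-point energy above the separated molecules at ωB97M-V/def2-TZVP//B3LYP-D3(BJ)/def2-SVP in the gas phase. The blind forecast of 3.5 kcal/mol for the barrier in electronic energy with zero-point energy above the separated molecules at ωB97M-V/def2-TZVP//B3LYP-D3(BJ)/def2-SVP in the gas phase lies 10.3 kcal/mol over the calculated value. The minus sign means that the saddle point lies below the separated molecules, which first bind to a complex 11.0 kcal/mol below them. The step as a whole has a reaction energy in electronic energy with zero-point energy between the separate, relaxed molecules of the two sides at ωB97M-V/def2-TZVP//B3LYP-D3(BJ)/def2-SVP in the gas phase that comes to -50.7 kcal/mol.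

What goes into the climb? On the cost of reshaping the two molecules, the electronic distortion energy of partner B at B3LYP-D3(BJ)/def2-SVP in the gas phase, 8.6 kcal/mol, is smaller than that of partner A, 11.3 kcal/mol. Set against that cost is an electronic interaction energy of -30.0 kcal/mol between the two distorted partners at the transition state at B3LYP-D3(BJ)/def2-SVP in the gas phase.

Let us look at the geometry next, one bond at a time. For the new carbon-oxygen bond the calculation has C2-O5 measuring 1.41 Å at the product end of the path and C2-O5 measuring 2.08 Å at the transition state. The forecast of 1.95 Å for C2-O5 is 0.13 Å shorter than the calculated value and counts as a hit. The bond that breaks shows O5-H5 measuring 0.99 Å at the reactant end of the path and O5-H5 measuring 1.07 Å at the transition state. The forecast of 1.05 Å for O5-H5 is 0.02 Å shorter than the calculated value and counts as a hit. For the new bond to the proton, the optimised structure has O3-H5 measuring 0.97 Å at the product end of the path and O3-H5 measuring 1.45 Å at the transition state.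

And the motion across the saddle point? The transition state has a single imaginary frequency of 403i cm-1. Of the stretching of the three forming and breaking bonds in the imaginary mode, O3-H5 makes up 56%, and of the stretching of the three forming and breaking bonds in the imaginary mode, C2-O5 makes up 29%. By this measure, the forecaster's guess that the attack on carbon would be the controlling motion does not hold.

Now we turn from atoms to electrons. The charges are IAO charges and the bond orders are of Wiberg's kind, in the IAO basis, at B3LYP-D3(BJ)/def2-SVP. The bond order of C2-O5 at the transition state, 0.30, and that of O3-H5, 0.28, are about the same, and the bond that breaks stands at an O5-H5 bond order of 0.60 at the transition state.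

Which way does charge go between the two molecules? The gap from the HOMO of partner A to the LUMO of partner B at B3LYP-D3(BJ)/def2-SVP, 8.1 eV, is larger than the gap from the HOMO of partner B to the LUMO of partner A at B3LYP-D3(BJ)/def2-SVP, 5.4 eV. Partner B has given up 0.03 e of charge at the transition state, and partner A has taken up 0.03 e of charge at the transition state.

That leaves the look of the transition state as a whole. The path runs in one stage. C2-O5 has made 30% of its change in bond order at the transition state; O3-H5 has made 20% of its change in bond order; O5-H5 has made 19% of its change in bond order. The three forming and breaking bonds have made 23% of their change in bond order on average. The blind forecast that the transition state would be early holds: this is an early transition state.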